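Let us put the two structures side by side on the board and begin where the forecaster began. To the forecaster this was a shift of the methylamino group from one end of a three-carbon unit to the other. We can read the same off the drawing. In `C[NH:3][C:5](O)(O)[C:4](O)=[CH2:8]` the nitrogen N3 is bonded to C5, a saturated carbon with two hydroxyl groups. Next to C5 stands C4 with its own hydroxyl group, and C4 is doubly bonded to the methylene end C8. In `C[NH:3][CH2:8][C:4](O)=[C:5](O)O` the nitrogen is on C8. On the way the bond C5-N3 breaks and the bond N3-C8 forms. The bond C4-C8 drops to a single bond. The bond C5-C4 rises to a double bond. N3, C5, C4 and C8 are the four reacting atoms, and they close a ring of four atoms at the transition state.

What did the forecaster make of that ring? The forecaster reasoned that a saturated group passing across such a unit in one elementary step would be geometrically and electronically unfavourable, so the barrier should be high for a polar reaction. It reasoned that the substituents would soften this. The forecaster argued that the oxygen lone pairs on C5 would stabilise positive charge there as the nitrogen leaves, and that the nitrogen would keep its lone pair and attack C8 as a nucleophile. The forecaster pictured an amine caught between a stabilised cationic carbon and the enol terminus, so both partial bonds should be long, and the breaking one was expected to be the shorter of the pair. The forecaster judged that product and reactant should be of similar stability, so the saddle point should lie midway between them.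

Now we turn to the optimised geometry, and we take the new bond to begin with. At the saddle point we find an N3-C8 distance of 1.81 Å at the transition state, to be set beside an N3-C8 distance of 1.47 Å at the product end of the path. The blind forecast of 2.15 Å for N3-C8 at the transition state is 0.34 Å longer than the calculated value.

Then the old bond. The starting minimum has a C5-N3 distance of 1.43 Å at the reactant end of the path, and on top of the path the calculation shows a C5-N3 distance of 1.59 Å at the transition state. For this second distance, the forecast of 2.05 Å for C5-N3 is 0.46 Å longer than the calculated value.

How far has each bond changed in electronic terms? A word on conventions before we answer: bond orders are Wiberg bond orders in the IAO basis and charges are IAO charges, at B3LYP-D3(BJ)/def2-SVP. On that scale N3-C8 has covered 61% of the way to its product bond order at the transition state, whereas C5-N3 has covered 22% of the way to its product bond order. The carbon skeleton can be read at the same point, with C4-C8 with a bond order of 1.24 and C5-C4 with a bond order of 0.97. Averaging is what places the saddle point on the path: the two forming and breaking bonds have made 42% of their change in bond order on average. As to where that puts it, the blind forecast that the transition state would be central holds: the saddle point is central.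

What does the path between the two minima look like? We learn that the path runs in two stages through a single transition state, with no minimum between them.

That leaves the energies, and we fix the convention once: unless something else is named, an energy here is an electronic energy at ωB97M-V/def2-TZVP on geometries from B3LYP-D3(BJ)/def2-SVP in the gas phase, and a barrier is counted from the minimum at the reactant end of the path. Between the two ends the computation returns a 6.5 kcal/mol reaction energy in electronic energy between the minima at the two ends of the path at ωB97M-V/def2-TZVP//B3LYP-D3(BJ)/def2-SVP in the gas phase. At this level the step is more uphill than the forecaster's guess of similar stability suggested. For the climb to the four-atom ring we obtain a barrier in electronic energy above the minimum at the reactant end of the path at ωB97M-V/def2-TZVP//B3LYP-D3(BJ)/def2-SVP in the gas phase that comes to 75.1 kcal/mol. The blind forecast of 43.0 kcal/mol for the barrier in electronic energy above the minimum at the reactant end of the path at ωB97M-V/def2-TZVP//B3LYP-D3(BJ)/def2-SVP in the gas phase lies 32.1 kcal/mol under the calculated value.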